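`C/C=[C:5](/C)[NH:1][C:8](N)=[O:7]`

Bonds C5-O7 and C5-N1 are the ones to look for, and here they stand in the drawn reaction: `C/C=[C:5](/C)[NH:1][C:8](N)=[O:7]>>[H]/[N:1]=[C:8](\N)[O:7]/[C:5](C)=C\C`. A carbon-oxygen bond forms, a carbon-nitrogen bond breaks, a carbon-nitrogen single bond becomes a double bond and a carbon-oxygen double bond becomes a single bond: this step and the other members of its class, steps that start from one molecule, taken from two public data sets and computed anew, share this pattern of bonds. The class takes in which changing bonds share an atom and leaves out all else in a structure; in size the members go up to 10 non-hydrogen atoms. What do you have on the left? You have a urea with a substituent on one nitrogen. C8 is the carbonyl carbon: it bears O7 through a double bond, an amino group and N1. N1 bears one hydrogen and C5. And C5? It is an alkene carbon with a methyl group, double-bonded to a carbon that bears one hydrogen and a methyl group. That makes the substituent on N1 a butenyl group, attached through C5. Which atom takes up C5 on the right? The answer is O7. C5-N1 breaks and the new bond C5-O7 forms. C8-N1 rises to a double bond, and C8-O7 drops to a single bond. What is new in the product? It is an isourea: O7 now links C8 to the alkene carbon C5, and N1 bears its hydrogen and a double bond to C8. At the saddle point, C5, N1, C8 and O7 form a ring of four atoms. Both barriers count from the minimum at the reactant end of the path, at B3LYP-D3(BJ)/def2-SVP, with geometries and harmonic frequencies of that level, as an ideal gas at 298.15 K and 1 atm; in this class one molecule passes through the saddle point. Zero-point energy, thermal enthalpy and entropy all change on the way up; the first two changes, and minus the temperature times the third, make the electronic barrier a free energy of activation. A correction of -3.9 kcal/mol leads from this step's barrier of 66.9 kcal/mol in electronic energy to 63.0 kcal/mol in free energy. By itself the entropy term is -1.3 kcal/mol: on one molecule's way to the saddle point, translation and nearly all rotation stay as they were. Over 111 counted steps of the class: a median correction of -2.3 kcal/mol, -3.1 kcal/mol to -1.1 kcal/mol for four in five; this step's correction lies under that range. With 2.3 kcal/mol taken off, the electronic barrier met the barrier in free energy within 1.2 kcal/mol in at least four of five counted steps; the same serves for a further step of the class. 66.9 kcal/mol less 2.3 kcal/mol leaves 64.6 kcal/mol; computed: 63.0 kcal/mol; the gap, 1.6 kcal/mol, lies outside the margin.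

How often such an estimate holds was counted on some computed cases of the class; for further cases it may hold less often.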